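Note to self: one saddle point can carry several correct barrier numbers, so keep them apart when this comes up again.

Start from the drawing: `c1ccc(CCC[S@H+:2][SiH2-:5])cc1>>c1ccc(CCC[S:2][SiH3:5])cc1`. On the left, S2 carries a formal positive charge and three partners: H2, Si5 and a chain of three methylene groups that ends in a phenyl ring. Si5 carries a formal negative charge and two hydrogens of its own. On the right both charges are gone, S2 keeps the chain and Si5, and Si5 holds three hydrogens, the former H2 among them. Read that way, Si5-H2 forms and S2-H2 breaks; the phenyl ring and the chain stay as drawn on both sides.

The step drawn here, read from left to right, is a shift of a hydrogen from sulfur to silicon in the Lewis adduct of a silylene with a single thiol molecule, the second half of the insertion into the S-H bond, computed in the gas phase.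

Before any number, the open points. How high is the saddle point above the reactant? From which zero does that height start? How far does the figure move when the same structures go to another level, and how far when a continuum solvent surrounds them?

The level is ωB97M-V/def2-TZVP//B3LYP-D3(BJ)/def2-SVP in the gas phase, the energies are given in electronic energy and a barrier is counted from the reactant at its lowest located minimum, unless something else is named. For the passage of H2 from S2 to Si5, the calculation finds a barrier that comes to 19.4 kcal/mol in electronic energy above the reactant at its lowest located minimum at ωB97M-V/def2-TZVP//B3LYP-D3(BJ)/def2-SVP in the gas phase.

The zero deserves a second look. The path itself ends on the reactant side in a minimum, and that minimum is a starting point of its own. Counting from it, the step has a barrier that comes to 18.3 kcal/mol in electronic energy above the minimum at the reactant end of the path at ωB97M-V/def2-TZVP//B3LYP-D3(BJ)/def2-SVP in the gas phase.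

Now the level, with the geometries left alone. Keeping the structures of the saddle point and of the minima on both sides as B3LYP-D3(BJ)/def2-SVP gave them, the barrier in electronic energy above the reactant at its lowest located minimum in the gas phase is 15.4 kcal/mol at B3LYP-D3(BJ)/def2-SVP, 16.7 kcal/mol at B3LYP-D3(BJ)/def2-TZVP, 19.3 kcal/mol at M06-2X/6-31G(d), 17.5 kcal/mol at ωB97X-D/6-311+G(d,p) and 19.4 kcal/mol at ωB97M-V/def2-TZVP. Three of these also come as shifts against the geometry's own level. First, from B3LYP-D3(BJ)/def2-SVP to B3LYP-D3(BJ)/def2-TZVP//B3LYP-D3(BJ)/def2-SVP the barrier, counted from the reactant at its lowest located minimum, rises by 1.3 kcal/mol; both barriers are in electronic energy in the gas phase. Second, from B3LYP-D3(BJ)/def2-SVP to M06-2X/6-31G(d)//B3LYP-D3(BJ)/def2-SVP the barrier, counted from the reactant at its lowest located minimum, rises by 3.9 kcal/mol; both barriers are in electronic energy in the gas phase. Third, from B3LYP-D3(BJ)/def2-SVP to ωB97X-D/6-311+G(d,p)//B3LYP-D3(BJ)/def2-SVP the barrier, counted from the reactant at its lowest located minimum, rises by 2.1 kcal/mol; both barriers are in electronic energy in the gas phase.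

Last, the medium, with two solvents and two continuum models for each. Taking the first solvent, the barrier, counted from the reactant at its lowest located minimum, rises by 5.0 kcal/mol on the way from the gas phase into a conductor-like polarizable continuum model of acetonitrile, at B3LYP-D3(BJ)/def2-SVP, in electronic energy. Changing the model within that solvent, the barrier, counted from the reactant at its lowest located minimum, rises by 4.6 kcal/mol on the way from the gas phase into the SMD (solvation model based on density) continuum model of acetonitrile, at B3LYP-D3(BJ)/def2-SVP, in electronic energy. Turning to the other solvent, the barrier, counted from the reactant at its lowest located minimum, rises by 2.7 kcal/mol on the way from the gas phase into a conductor-like polarizable continuum model of toluene, at B3LYP-D3(BJ)/def2-SVP, in electronic energy. With its second model, the barrier, counted from the reactant at its lowest located minimum, rises by 2.0 kcal/mol on the way from the gas phase into the SMD (solvation model based on density) continuum model of toluene, at B3LYP-D3(BJ)/def2-SVP, in electronic energy.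

Where does the step lead?

The step has a reaction energy that comes to -44.3 kcal/mol in electronic energy between the minima at the two ends of the path at B3LYP-D3(BJ)/def2-SVP in the gas phase.

The path shows a reaction energy that comes to -45.4 kcal/mol in electronic energy between the minima at the two ends of the path at ωB97M-V/def2-TZVP//B3LYP-D3(BJ)/def2-SVP in the gas phase.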